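`CC(C)(C)[C:5]1=[CH:9][C@:3]2(F)[C:4](=O)[O:8][C@H:7]1[CH:1]=[CH:6]2>>O=[C:4]=[O:8].CC(C)(C)[c:5]1[cH:7][cH:1][cH:6][c:3](F)[cH:9]1`

`O=[C:4]1[O:8][C@@H:7]2[CH:1]=[CH:6][C@@:3]1(F)[CH:9]=[C:5]2C1CC1>>O=[C:4]=[O:8].F[c:3]1[cH:6][cH:1][cH:7][c:5](C2CC2)[cH:9]1`

One class holds both reactions shown: taken from left to right as drawn, either one is a retro-Diels-Alder loss of carbon dioxide from the bicyclic adduct of a 2-pyrone and an alkyne.

The one change between the two structures is the group on C5: a tert-butyl group in the tert-butyl member, a cyclopropyl group in the cyclopropyl member. On the left-hand side of each reaction stands one molecule, a bicycle with C3 and C7 as bridgeheads. Three bridges link them: C9 and C5, joined by a double bond; C6 and C1, joined by a double bond; and the ester bridge of C4 and O8. On the right-hand side stand two molecules: carbon dioxide, built from C4, O8 and the carbonyl oxygen, and a benzene ring of C1, C3, C5, C6, C7 and C9 that carries fluorine on C3. Two bonds are gone, C3-C4 and C7-O8, in both members. O8-C4 rises to a double bond. C3-C6, C3-C9, C1-C7 and C7-C5 gain double-bond character as bonds of the benzene ring, and C6-C1 and C9-C5 cease to be isolated double bonds and become bonds of that ring. On both sides the changed group sits on C5, itself an end of C7-C5 and C9-C5, and next to C7, an end of the broken C7-O8. C9 stands between C5 and C3, the atom that parts from C4.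

Lower means further towards the negative; at 1.0 kcal/mol or less apart, two reaction energies are too close to call; both reaction energies are defined alike: the difference between the separate, relaxed molecules of the two sides, with the left-hand side subtracted; the four numbers rest on the structures optimised in the gas phase; the four reaction energies are electronic energies, computed at B3LYP-D3(BJ)/def2-SVP.

In the gas phase the tert-butyl member shows a reaction energy of -48.9 kcal/mol, the cyclopropyl member one of -50.9 kcal/mol; the two differ by 2.0 kcal/mol, with the cyclopropyl member the lower.

For the reaction energy in a conductor-like polarizable continuum model of toluene the calculation returns -47.0 kcal/mol for the tert-butyl member and -49.0 kcal/mol for the cyclopropyl member; the difference comes to 2.0 kcal/mol, and the lower value belongs to the cyclopropyl member.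

Run the cyclopropyl member's reaction forwards and the tert-butyl member's backwards, on paper: the energy of that exchange is the cyclopropyl member's reaction energy less the tert-butyl member's.

The step from the gas phase to the conductor-like model of toluene changes the reaction energy of the tert-butyl member by +1.9 kcal/mol and that of the cyclopropyl member by +1.9 kcal/mol: the difference stays at -2.0 kcal/mol, the same to the tenth.

From 245 reactions of this class 326 pairs were formed and counted: the median sizes are 1.6 kcal/mol for the shift of a reaction energy and 0.1 kcal/mol for the change of a difference; in eight pairs out of ten the change stays at 0.3 kcal/mol or less; for the 247 pairs that can be ranked in the gas phase, the ranking in the conductor-like model of toluene is the same in 239, reversed in none and too close to call in 8; that count includes this pair.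

On a further pair from this class, take the difference in the conductor-like model of toluene to be its value in the gas phase: within 0.3 kcal/mol of that value eight times out of ten; of the 247 ranked pairs the ranking survives in 239; the 0.1 kcal/mol of a difference compares with 1.6 kcal/mol for a reaction energy on its own: at least double; agreement between the two settings is counted; the accuracy of the continuum model is a separate matter.

The rule holds exactly here: the difference is the same to the tenth at both settings; in the gas phase as in the conductor-like model of toluene, the lower reaction energy belongs to the cyclopropyl member.

How often such an estimate holds was counted on some computed cases of the class; for further cases it may hold less often.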